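What can be said about this barrier before anything is computed for this molecule? A sceptic begins with what the drawings alone allow.

The reactant is `N/[N:7]=[C:5](\N)[C:1](=[O:9])[NH:2]O`, and it becomes `N[N:7]([C:5](N)=[C:1]=[O:9])[NH:2]O`. In the reactant C1 carries O9 as a double bond, is joined to C5, and holds N2, the nitrogen that bears a hydroxy group. C5 is doubly bonded to N7, and N7 bears an amino group. In the product N2 has left C1 and stands on N7. N2-N7 forms, and N2-C1 breaks. One bond forms and one bond breaks, within one molecule. On the drawing C5-N7 drops to a single bond, and C1-C5 rises to a double bond, which leaves C1 doubly bonded on both sides, to C5 and to O9. Four of the five labelled atoms, C1, N2, N7 and C5, make up the ring at the transition state; O9 stands outside it.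

How high is the climb for such a migration? A convention is needed before the number means anything: unless something else is named, an energy here is an electronic energy at ωB97M-V/def2-TZVP on geometries from B3LYP-D3(BJ)/def2-SVP in the gas phase, and a barrier is counted from the minimum at the reactant end of the path. For this molecule the calculation finds a barrier of 79.3 kcal/mol in electronic energy above the minimum at the reactant end of the path at ωB97M-V/def2-TZVP//B3LYP-D3(BJ)/def2-SVP in the gas phase. And where does the path end? The product side comes out with a reaction energy of 65.5 kcal/mol in electronic energy between the minima at the two ends of the path at ωB97M-V/def2-TZVP//B3LYP-D3(BJ)/def2-SVP in the gas phase. On the place of the summit along the path, the saddle point is central.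

Now the sceptic's real question: how much of this was available from related reactions alone? That depends on what counts as related, and on how many relatives were counted.

The class is defined by the bonds that form, break and change their bond order (N2-N7 forms, N2-C1 breaks, and C1-C5 and C1-O9 and C5-N7 change their bond order), by one reactant molecule and by the RGD1 data set, computed anew at B3LYP-D3(BJ)/def2-SVP; nothing else is shared by rule. The numbers of the class are counted over 43 of the reactions of this class from the RGD1 data set that we have computed anew, each with a path of our own that joins its two ends.

What does this set offer as an anchor? It offers a median barrier of the class of 86.4 kcal/mol in electronic energy above the minimum at the reactant end of the path. That number is a median over the set and belongs to the set, not to this molecule. How does it serve once this reaction itself is taken out of the count? Here the class card's estimate of 86.5 kcal/mol for the barrier in electronic energy above the minimum at the reactant end of the path at ωB97M-V/def2-TZVP//B3LYP-D3(BJ)/def2-SVP in the gas phase, made without this reaction, came out 7.2 kcal/mol too high. Is one miss enough to judge the method? The same test, run over the whole set, yields a mean absolute error of 9.7 kcal/mol for the card's own estimate of the barrier in electronic energy (the median of the other members), each member left out in turn. How often does the method land close? In that test, for 28% of the members the left-out estimate lies within two kcal/mol of the calculated barrier.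

Can geometry be estimated the same way? For the forming bond the set shows a median N2-N7 length of 1.81 Å at the transition states of the class, framed by a 10th-percentile N2-N7 length of 1.71 Å and a 90th-percentile N2-N7 length of 1.94 Å. For the breaking bond the spread is marked at one end by a 10th-percentile N2-C1 length of 1.55 Å. What does the optimised saddle point of this molecule have? It has lengths of 1.71 Å for N2-N7 and 1.56 Å for N2-C1 at the transition state. Against these values the card's two length estimates can be held. For the new bond, the class card's estimate of 1.81 Å for N2-N7 at the transition state, made without this reaction, came out 0.10 Å too long. For the breaking bond, the class card's estimate of 1.57 Å for N2-C1 at the transition state, made without this reaction, came out 0.01 Å too long.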